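`C[C:8]#[CH:1].C1CCC([S:6][OH:2])C1>>C[C:8](=[CH2:1])[S@:6](C1CCCC1)=[O:2]`

`C[C:8]#[CH:1].COc1ccc([S:6][OH:2])cc1>>COc1ccc([S@@:6]([C:8](C)=[CH2:1])=[O:2])cc1`

Read from left to right, both reactions drawn here are of one class: each is a syn addition of a sulfenic acid to an alkyne over five centres, giving the vinyl sulfoxide.

The alkyne is the same in both the cyclopentyl member and the 4-methoxyphenyl member: propyne, whose terminal carbon C1 carries one hydrogen and is triply bonded to C8, and whose C8 carries the methyl group. The second molecule in each reaction is a sulfenic acid, in which the sulfur S6 is singly bonded to the hydroxyl oxygen O2 and O2 carries the hydrogen H2. The bond changes as drawn are common to both members. C1-H2 forms, C8-S6 forms and O2-H2 breaks. C1-C8, triple in the alkyne, is drawn as a double bond in the products, and the sulfur-oxygen link, single in the acid, is drawn double. The one group that differs is the group on S6. In the cyclopentyl member it is a saturated five-membered carbon ring, joined to S6 through one ring carbon. In the 4-methoxyphenyl member it is a benzene ring joined to S6 directly, with a methoxy group para to S6. This group therefore stands directly on an atom that acquires a new bond. Each product is a vinyl sulfoxide: C8 bears the methyl group and S6, C1 is a terminal methylene carbon that holds the former H2, and S6 bears O2 and the group of its member.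

For either member a barrier is the height above the separated molecules; two barriers that lie 1.0 kcal/mol or less apart count as too close to call; all barriers here come from one level, B3LYP-D3(BJ)/def2-SVP, in the gas phase; no structure is optimised anew for the other kind of energy: geometries and harmonic frequencies are those of B3LYP-D3(BJ)/def2-SVP; to get the zero-point-corrected energy, the harmonic vibrations' zero-point energy is added to the electronic energy.

In electronic energy, the cyclopentyl member has a barrier of 7.5 kcal/mol and the 4-methoxyphenyl member one of 6.6 kcal/mol; with 0.9 kcal/mol between the two, the barriers are too close to call.

For the cyclopentyl member the barrier in the zero-point-corrected energy is 6.1 kcal/mol, for the 4-methoxyphenyl member it is 5.0 kcal/mol: the two lie 1.1 kcal/mol apart, and the 4-methoxyphenyl member has the lower barrier.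

From electronic energy to the zero-point-corrected energy the cyclopentyl member's barrier moves by -1.4 kcal/mol and the 4-methoxyphenyl member's by -1.6 kcal/mol: the gap (the 4-methoxyphenyl member's barrier less the cyclopentyl member's) goes from -0.9 kcal/mol to -1.1 kcal/mol and so moves by 0.2 kcal/mol.

Over 208 counted pairs, made of 166 reactions of this class, a single barrier moves by a median of 1.3 kcal/mol, the gap of a pair by a median of 0.2 kcal/mol, signs left aside; eight of ten gaps keep within 0.4 kcal/mol; where the gap is called in electronic energy, in 96 pairs, the order holds in the zero-point-corrected energy in 91, turns in none and is too close to call in 5; the count holds this pair too.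

Should a further pair of this class come up, carry the gap over from electronic energy to the zero-point-corrected energy unchanged and allow 0.4 kcal/mol, which covers eight cases of ten; a single barrier is another matter: its median move, 1.3 kcal/mol, is at least twice the gap's, 0.2 kcal/mol; the 0.4 kcal/mol comes from the spread of the gaps' moves and holds nothing of the error of the harmonic treatment.

For this pair the gap's move is 0.2 kcal/mol: within the 0.4 kcal/mol of eight in ten; the order of the two is too close to call in electronic energy and called in the zero-point-corrected energy, with the 4-methoxyphenyl member the lower.

How often such an estimate holds was counted on some computed cases of the class; for further cases it may hold less often.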